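The question is how high the barrier is for the step `[H]/[N:2]=[N:9]\N=C.[CH2:6]=[CH2:8]>>C=N[NH:9][NH2:2].[CH:6]#[CH:8]`, and how far that number differs among three levels of theory.

In `[H]/[N:2]=[N:9]\N=C`, N2 carries one hydrogen and is doubly bonded to N9. N9 carries no hydrogen and is joined to a third nitrogen, which is doubly bonded to a methylene end. In `[CH2:6]=[CH2:8]`, C6 and C8 are doubly bonded to each other; H6 sits on C6 and H8 on C8, and each carbon bears a second hydrogen that stays in place. Two bonds form, N9-H8 and N2-H6, and two break, C8-H8 and C6-H6. N9-N2 drops to a single bond. C6 and C8 end up triply bonded in `[CH:6]#[CH:8]`, and `C=N[NH:9][NH2:2]` keeps its methylene end. At the saddle point the reacting atoms N9, H8, C8, C6, H6 and N2 form a ring of six atoms.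

The saddle point and the minima on both sides were optimised at B3LYP-D3(BJ)/def2-SVP in the gas phase; the other two levels are single points on those geometries. How high is the barrier at the geometry's own level, what is the reaction energy there, and what do the other two levels give?

Barriers are counted from the separated molecules; unless something else is named they are given in electronic energy, in the gas phase, at B3LYP-D3(BJ)/def2-SVP. The calculation gives a barrier of 52.8 kcal/mol in electronic energy above the separated molecules at B3LYP-D3(BJ)/def2-SVP in the gas phase. For the step as a whole it finds a reaction energy of 21.2 kcal/mol in electronic energy between the separate, relaxed molecules of the two sides at B3LYP-D3(BJ)/def2-SVP in the gas phase.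

Next comes B3LYP/def2-SVP, with the same basis set. This single point yields a barrier of 56.6 kcal/mol in electronic energy above the separated molecules at B3LYP/def2-SVP//B3LYP-D3(BJ)/def2-SVP in the gas phase. The step itself has a reaction energy of 21.8 kcal/mol in electronic energy between the separate, relaxed molecules of the two sides at B3LYP/def2-SVP//B3LYP-D3(BJ)/def2-SVP in the gas phase. As for the shift, going from B3LYP-D3(BJ)/def2-SVP to B3LYP/def2-SVP//B3LYP-D3(BJ)/def2-SVP, in electronic energy in the gas phase, raises the barrier, counted from the separated molecules, by 3.8 kcal/mol.

The remaining level has another functional and another basis set. On the same geometries the computed step has a barrier of 60.7 kcal/mol in electronic energy above the separated molecules at M06-2X/def2-TZVP//B3LYP-D3(BJ)/def2-SVP in the gas phase. Its two sides are separated by a reaction energy of 18.4 kcal/mol in electronic energy between the separate, relaxed molecules of the two sides at M06-2X/def2-TZVP//B3LYP-D3(BJ)/def2-SVP in the gas phase. For this level, going from B3LYP-D3(BJ)/def2-SVP to M06-2X/def2-TZVP//B3LYP-D3(BJ)/def2-SVP, in electronic energy in the gas phase, raises the barrier, counted from the separated molecules, by 7.9 kcal/mol.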